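Notes to self on one step, drawn as `COC(=O)[c:5]1nc[cH:9][n:2][n:7]1.CC[C:6]#[CH:4]>>CC[c:6]1[cH:9]cn[c:5](C(=O)OC)[cH:4]1.[N:2]#[N:7]`. Partner A is `COC(=O)[c:5]1nc[cH:9][n:2][n:7]1`, which bears N2, C5, N7 and C9, and partner B is `[CH:4]#[C:6]CC`, which bears C4 and C6. The ring of partner A has six atoms, three of them nitrogen. In partner A the ester group sits on C5, a ring carbon bonded to N7 and to the unlabelled ring nitrogen. C9 carries a hydrogen and is bonded to N2, and N2 is bonded to N7. In partner B, C6 carries the ethyl group and C4 carries a hydrogen. C5 and C9 are unlike, and so are C4 and C6, so the two new bonds join unlike ends.

Reading across the arrow: C5-C4 forms, C9-C6 forms, C5-N7 breaks and N2-C9 breaks, and N2 and N7 leave as dinitrogen. The step drawn here, read from left to right, is a Diels-Alder reaction of a triazine or pyridazine with an alkyne in which dinitrogen leaves in the same kinetic step. From the saddle point the path followed at this level leads down to the aromatic ring and dinitrogen and passes the bicyclic adduct's geometry without stopping at a minimum.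

Open questions. Does the end at the ester group get ahead of the end at the ethyl group? Have the ring bonds begun to go by the time the saddle point is reached? Which partner gives electrons?

Geometry comes first. The saddle point has a single imaginary frequency of 477i cm-1. Of the two new bonds, C9-C6 at the transition state, 2.20 Å, is longer than C5-C4, 2.13 Å. The two ring bonds that break begin with C5-N7 at 1.34 Å at the reactant end of the path and N2-C9 at 1.33 Å. C5-N7 at the transition state, 1.39 Å, and N2-C9, 1.38 Å, are about the same.

Lengths alone leave the progress of each bond open, so bond orders are next. Here the charges are IAO charges and the bond orders are of Wiberg's kind, in the IAO basis, at B3LYP-D3(BJ)/def2-SVP. C5-C4 has made 25% of its change in bond order at the transition state, and C9-C6 has made 23% of its change in bond order. At the transition state, C5-C4 and C9-C6 are about equally far along. On the ring side, C5-N7 has made 16% of its change in bond order at the transition state, and N2-C9 has made 15% of its change in bond order. The saddle point is early: on average the four forming and breaking bonds stand at 20% of their change in bond order at the transition state.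

Now the sequence along the path. Along the path C5-C4 and C9-C6 change together, and along the path C5-C4 changes before C5-N7. The path runs in two stages through a single transition state, with no minimum between them. Which bonds carry the motion over the saddle? Of the stretching of the four forming and breaking bonds in the imaginary mode, C5-C4 makes up 50%, and of the stretching of the four forming and breaking bonds in the imaginary mode, C9-C6 makes up 47%.

Back to the electrons, starting with the frontier orbitals. The gap from the HOMO of partner B to the LUMO of partner A at B3LYP-D3(BJ)/def2-SVP, 4.8 eV, is smaller than the gap from the HOMO of partner A to the LUMO of partner B at B3LYP-D3(BJ)/def2-SVP, 7.7 eV. At the saddle point itself, partner B has given up 0.10 e of charge at the transition state.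

How high is the climb? For the energies, barriers are counted from the separated molecules; unless something else is named they are given in electronic energy, in the gas phase, at ωB97M-V/def2-TZVP//B3LYP-D3(BJ)/def2-SVP. The calculation gives a barrier of 20.8 kcal/mol in electronic energy above the separated molecules at ωB97M-V/def2-TZVP//B3LYP-D3(BJ)/def2-SVP in the gas phase. Where does the step end? The two products lie at a reaction energy in electronic energy between the separate, relaxed molecules of the two sides at ωB97M-V/def2-TZVP//B3LYP-D3(BJ)/def2-SVP in the gas phase that comes to -106.2 kcal/mol.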